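Two acyl azides, `COC[C@H:1](C)[C:3](=O)[N:5]=[N+:9]=[N-:2]` and `C[C@@H:1]([C:3](=O)[N:5]=[N+:9]=[N-:2])C(C)(C)C`. Reading the drawings: the azide chain N5, N9, N2 hangs on the carbonyl carbon C3, and C3 is bonded to C1. C1 carries a hydrogen, a methyl group and the one group that varies: methoxymethyl in the first molecule, tert-butyl in the second. Everything else is identical.

The reaction, drawn for the first member: `COC[C@H:1](C)[C:3](=O)[N:5]=[N+:9]=[N-:2]>>COC[C@H:1](C)[N:5]=[C:3]=O.[N:9]#[N:2]`. C1-N5 forms. C1-C3 breaks. N5-N9 breaks, and dinitrogen leaves. C3-N5 rises to a double bond, and N9-N2 to a triple bond. The varied group stands directly on C1, an atom that gains one bond and loses another. The methoxymethyl oxygen sits one carbon away from C1.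

What should that do to the barrier? The forecaster pictured C1 bonded to both C3 and N5 while N5-N9 breaks. The forecaster reasoned that C1 would develop partial positive character there. The forecaster thought the electron-releasing tert-butyl group would stabilize that character. The forecaster argued that the methoxymethyl oxygen would withdraw inductively and destabilize it. The forecaster judged that oxygen too distant to assist by bridging. Any contact of the oxygen with the carbonyl or azide would stabilize the reactant more than the transition state. The forecaster expected the tert-butyl member to have the lower barrier. The forecaster reasoned that the identical migrating atom would keep the gap limited.

The level is ωB97M-V/def2-TZVP//B3LYP-D3(BJ)/def2-SVP in the gas phase and the energies are given in electronic energy, unless something else is named; a barrier is counted from the reactant at its lowest located minimum. The blind forecast that the tert-butyl member would have the lower barrier holds: the barrier in electronic energy above the reactant at its lowest located minimum at ωB97M-V/def2-TZVP//B3LYP-D3(BJ)/def2-SVP in the gas phase for the methoxymethyl member, 27.9 kcal/mol, is higher than that for the tert-butyl member, 26.0 kcal/mol. On the size of the gap, the blind forecast of 2.0 kcal/mol for the gap by which the tert-butyl member would lie below the other, both barriers taken in electronic energy above the reactant at its lowest located minimum at ωB97M-V/def2-TZVP//B3LYP-D3(BJ)/def2-SVP in the gas phase, came out 0.1 kcal/mol too large, which counts as a hit. In the calculation, with tert-butyl in place of methoxymethyl on C1, the barrier in electronic energy above the reactant at its lowest located minimum at ωB97M-V/def2-TZVP//B3LYP-D3(BJ)/def2-SVP in the gas phase of the tert-butyl member lies 1.9 kcal/mol below that of the methoxymethyl member.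

Now the transition states, bond by bond. Bond orders are Wiberg bond orders in the IAO basis, at B3LYP-D3(BJ)/def2-SVP. The swap was made on C1, and the questions start there: how long are C1-N5 and C1-C3, and how does N5-N9 stand beside them? The two members are about the same in the C1-N5 distance, the C1-C3 distance, the N5-N9 distance, the mean share of their change in bond order that the three forming and breaking bonds have made and the synchronicity, all at the transition state.

Next, the inner order of each member, with N5-N9 set against the two bonds at C1. N5-N9 is further along than C1-N5 at the transition state of the methoxymethyl member, and at the transition state of the methoxymethyl member, C1-C3 is less advanced than N5-N9. Now the tert-butyl member: at the transition state of the tert-butyl member, N5-N9 is further along than C1-N5, and N5-N9 is further along than C1-C3 at the transition state of the tert-butyl member. As for position along the path, the transition state is early in both members.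

The step ends in the isocyanate and dinitrogen, and the reaction energy in electronic energy between the separate, relaxed molecules of the two sides at ωB97M-V/def2-TZVP//B3LYP-D3(BJ)/def2-SVP in the gas phase for the methoxymethyl member, -55.1 kcal/mol, and that for the tert-butyl member, -54.8 kcal/mol, are about the same. The calculation also speaks at the geometry's own level, where the barrier in electronic energy above the reactant at its lowest located minimum at B3LYP-D3(BJ)/def2-SVP in the gas phase for the methoxymethyl member, 35.7 kcal/mol, is higher than that for the tert-butyl member, 33.9 kcal/mol.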